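`O=[S@:6]1[CH2:4][CH:9]=[CH:8][C@H:5](C(F)(F)F)[O:3]1>>O=[S:6]=[O:3].FC(F)(F)/[CH:5]=[CH:8]/[CH:9]=[CH2:4]`

`O=[N+]([O-])c1cccc([C@H:5]2[CH:8]=[CH:9][CH2:4][S@:6](=O)[O:3]2)c1>>O=[N+]([O-])c1cccc(/[CH:5]=[CH:8]/[CH:9]=[CH2:4])c1.O=[S:6]=[O:3]`

The pair shown is made of two reactions of a single class: from left to right as drawn, a retro-hetero-Diels-Alder loss of sulfur dioxide from a sultine to a diene each time.

Same in both the trifluoromethyl member and the 3-nitrophenyl member: the left-hand side is one molecule, a ring of six atoms running S6, C4, C9, C8, C5, O3 and back to S6, with a carbon-carbon double bond between C8 and C9 and an exocyclic oxygen on S6. The right-hand side is two molecules. Sulfur dioxide holds S6, O3 and that exocyclic oxygen; the open-chain diene holds C4, C9, C8 and C5 as a chain of four carbons. Two bonds break: C4-S6 and C5-O3. C4-C9 rises to a double bond. C8-C5 rises to a double bond. C9-C8 drops to a single bond. O3-S6 rises to a double bond. C4 is the methylene end of the diene, and C5 is its other end.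

The one group that changes is the group on C5: trifluoromethyl in the trifluoromethyl member, 3-nitrophenyl in the 3-nitrophenyl member. On the left-hand side it stands directly on C5, an atom whose bonds change, right next to the oxygen O3. On the right-hand side it stands on the same atom, now the substituted end of the diene. In the 3-nitrophenyl member, C5 is bonded to a carbon of the benzene ring, and the nitro group sits at the meta position of that ring, further off from the atoms whose bonds change.

Either member's reaction energy is a difference between the separate, relaxed molecules of the two sides: right-hand side less left-hand side; neither kind of energy has structures of its own: structures and harmonic frequencies are those of B3LYP-D3(BJ)/def2-SVP; the four reaction energies are computed at B3LYP-D3(BJ)/def2-SVP for the gas phase; which member has the lower, that is the more negative, reaction energy is said only for differences above 1.0 kcal/mol; free energy is meant at 298.15 K, with each molecule as an ideal gas at 1 atm; both reactions split one molecule into two; the entropy gained with the new free motion enters only the free energy, with a minus sign.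

In electronic energy the reaction energy of the trifluoromethyl member is 12.7 kcal/mol and that of the 3-nitrophenyl member 9.3 kcal/mol; the difference comes to 3.4 kcal/mol, and the lower value belongs to the 3-nitrophenyl member.

Taken in free energy, the reaction energy is -3.9 kcal/mol in the trifluoromethyl member's case and -6.0 kcal/mol in the 3-nitrophenyl member's: the 3-nitrophenyl member is lower in reaction energy by 2.1 kcal/mol.

Subtracting the trifluoromethyl member's reaction energy from the 3-nitrophenyl member's gives the energy of a formal exchange: the 3-nitrophenyl member's reaction forwards, the trifluoromethyl member's backwards.

As the kind of energy changes, the trifluoromethyl member's reaction energy shifts by -16.6 kcal/mol, the 3-nitrophenyl member's by -15.3 kcal/mol: the difference goes from -3.4 kcal/mol to -2.1 kcal/mol, a change of 1.3 kcal/mol.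

For this class the count runs over 240 pairs, which draw on 221 reactions: a pair's difference changes by a median of 0.4 kcal/mol, against 16.3 kcal/mol for a reaction energy alone, both as sizes; in eight pairs out of ten the change is 0.7 kcal/mol or less; a lower member can be named in electronic energy in 132 pairs: in free energy the same member is lower in 121, the other in none, and the call is too close in 11; this pair is part of that count.

For a pair of the class that was not counted, the difference in electronic energy serves as the estimate in free energy, to within 0.7 kcal/mol eight times out of ten; of the 132 ranked pairs the ranking survives in 121; for a single reaction energy the median shift is 16.3 kcal/mol, two times the difference's 0.4 kcal/mol or more; the 0.7 kcal/mol reflects how the differences scatter, not how accurate the harmonic treatment is.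

Held against that rule, this pair's difference changes by 1.3 kcal/mol, outside the rule's 0.7 kcal/mol; the 3-nitrophenyl member stays the lower member, in electronic energy and in free energy.

How often such an estimate holds was counted on some computed cases of the class; for further cases it may hold less often.

Oxidised sulfur needs a larger basis than def2-SVP. With the geometries unchanged, a better level, ωB97M-V/def2-TZVP, gives electronic reaction energies of +7.3 kcal/mol for the trifluoromethyl member and +6.1 kcal/mol for the 3-nitrophenyl member. In free energy, by the same corrections as above, they become -9.3 kcal/mol for the trifluoromethyl member and -9.2 kcal/mol for the 3-nitrophenyl member, so there the two reaction energies are too close to rank.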